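At the reactant end of the path, before any bond has started to change, each of the two molecules still has all the bonds it is drawn with. With its reacting atoms labelled, the reaction as drawn is `C[C:8]#[C:9]C.C[BH:3]C>>C/[C:8](=[CH:9]\C)[B:3](C)C`. As drawn, from left to right, this step is a hydroboration of an alkyne by a free monomeric borane, boron and hydrogen adding to one side over four centres.

What are the two molecules? The alkyne `C[C:8]#[C:9]C` is an open chain of four carbons, and the triple bond joins its two inner carbons, C8 and C9. The borane `C[BH:3]C` has a boron atom, B3, with three bonds: two go to methyl groups and one goes to the hydrogen H3. Neither molecule carries a formal charge as drawn.

What stands on the reacting atoms? C8 bears one methyl group and C9 bears one methyl group, so the two ends of the triple bond are alike as drawn, and only the labels tell them apart. B3 bears its two methyl groups beside H3. The reacting atoms carry no other groups.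

What does the product look like? It is the single molecule `C/[C:8](=[CH:9]\C)[B:3](C)C`. There, C8 bears its methyl group and B3, while C9 bears its methyl group and the former H3. The two carbons that were alike in the alkyne now differ: one holds boron, the other hydrogen. B3 is bonded to three carbons, its two methyl carbons and C8.

Which bonds change between these two ends? Two bonds form, C8-B3 and C9-H3. One bond breaks, B3-H3, so H3 leaves boron and ends on carbon. C8-C9 is drawn triple on the left and double on the right. All four methyl groups keep the bonds that tie them to the atoms they stand on, and they take no part in the drawn change.

That settles the two ends of the path. The question left open lies between them: where on the way from the one to the other does the saddle point stand?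

Counted from the complex of the two partners, the energies are electronic, at B3LYP-D3(BJ)/def2-SVP in the gas phase; how far a bond has come is measured by the share made of its change in Wiberg bond order from end to end of the path. 5.7 kcal/mol up to the saddle point, -41.2 kcal/mol from end to end of the path. At the saddle point C8-B3 measures 1.73 Å (bond order 0.60), C9-H3 measures 1.74 Å (bond order 0.16) and B3-H3 measures 1.26 Å (bond order 0.71).

At the saddle point the three forming and breaking bonds have come 32% of their way on the mean; its class, 92 steps computed alike, has a median of 28%, with eight of ten from 21% to 34%: this step lies inside that span. Cut in two at their median reaction energy, -48.9 kcal/mol, these steps part so: the more downhill half has its saddle points at a median of 26%, the other half at 29%: 3 points apart, the more downhill half the less far along, but step by step the tie is weak (a correlation of +0.27 between reaction energy and progress; under +0.50): in this class the two halves do not part clearly; this step is of the less downhill half. The 167 classes computed alike, cut in three by their median reaction energies: in the most downhill third (-107.9 kcal/mol to -35.0 kcal/mol) the classes' saddle points lie at a median of 26%, in the middle third at 39%, in the third at the uphill end (-7.8 kcal/mol to +38.4 kcal/mol) at 51%; this step's class, at -48.9 kcal/mol, is of the first third; for related steps textbooks know this direction, the more downhill the earlier the saddle point, as the Hammond postulate. On a next step of this step's class allow for 7 points to either side of the class's median: eight of ten or more of its steps lie within that.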